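I start with two reactions, one beside the other. The nitro member is drawn as `O=[N+]([O-])/[CH:8]=[CH:7]/[CH:4]=[CH2:6].CC(=O)OC[CH:9]=[O:1]>>CC(=O)OC[C@@H:9]1[C@@H:8]([N+](=O)[O-])[CH:7]=[CH:4][CH2:6][O:1]1`. The methoxy member is drawn as `CO/[CH:8]=[CH:7]/[CH:4]=[CH2:6].CC(=O)OC[CH:9]=[O:1]>>CO[C@H:8]1[CH:7]=[CH:4][CH2:6][O:1][C@@H:9]1COC(C)=O`. I read them atom by atom. Each has a chain of four carbons, C8, C7, C4 and C6, with double bonds at C8-C7 and C4-C6. Each takes `CC(=O)OC[CH:9]=[O:1]` as its partner. In that partner C9 is the aldehyde carbon and O1 is the aldehyde oxygen. C9 is joined to a methylene carbon, and that carbon is joined to the oxygen of the ester group.

Now the product side. C8 is joined to C9. C6 is joined to O1. So a ring closes, and I count it: O1, C9, C8, C7, C4, C6. That is six atoms, five carbons and one oxygen. Two bonds form, C8-C9 and C6-O1. As drawn, C8-C7 drops to a single bond, C4-C6 drops to a single bond, and C9-O1 drops to a single bond. C7-C4 rises to a double bond, the one double bond in the new ring.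

Now the other two members. The hydrogen member is `[CH2:8]=[CH:7][CH:4]=[CH2:6].CC(=O)OC[CH:9]=[O:1]>>CC(=O)OC[C@H:9]1[CH2:8][CH:7]=[CH:4][CH2:6][O:1]1`. The bromo member is `Br/[CH:8]=[CH:7]/[CH:4]=[CH2:6].CC(=O)OC[CH:9]=[O:1]>>CC(=O)OC[C@@H:9]1[C@@H:8](Br)[CH:7]=[CH:4][CH2:6][O:1]1`. I check the labels. The new bonds are again C8-C9 and C6-O1. In all four members the reacting atoms form a ring of six atoms at the transition state. That much is shared.

What differs? One position: the group on C8. In the hydrogen member that group is a hydrogen, and C8 is a methylene carbon, just like C6. In the bromo member a bromine sits on C8. In the methoxy member an oxygen is joined to C8, and that oxygen carries a methyl group. In the nitro member a nitrogen is joined to C8, with two oxygens on it, and formal charges are drawn on the nitrogen and on one of those oxygens.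

Where does this sit relative to the reacting atoms? Directly on one of them. C8 is the carbon that bonds to C9. In each product the group stands on the ring carbon next to C9, and C9 bears the acetoxymethyl group. C6 is a methylene carbon in all four members, and the partner is unchanged.

I sort the members as drawn. The bromo, methoxy and nitro members form one group: C8 bears a hydrogen and one other atom, bromine, oxygen or nitrogen, and becomes a stereocentre in the product. The hydrogen member stands alone: C8 ends up as a ring methylene carbon.

My questions are now clear. How high is each barrier? Which other quantity changes from member to member along with it? I take one quantity at a time.

Energies come next. The setting, unless another is named: electronic energy, ωB97M-V/def2-TZVP//B3LYP-D3(BJ)/def2-SVP, the gas phase, with a barrier measured from the separated molecules. Each member's transition state is the exo one; the endo paths are not compared here. I go straight to the four barriers. In rising order of the barrier in electronic energy above the separated molecules at ωB97M-V/def2-TZVP//B3LYP-D3(BJ)/def2-SVP in the gas phase: the nitro member, 22.3 kcal/mol; the bromo member, 25.7 kcal/mol, and the hydrogen member, 25.9 kcal/mol, about the same; the methoxy member, 29.6 kcal/mol. The calculation puts the series at a range of 7.3 kcal/mol between the lowest and the highest value of the barrier in electronic energy above the separated molecules at ωB97M-V/def2-TZVP//B3LYP-D3(BJ)/def2-SVP in the gas phase in the series.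

My first candidate is the overall energy of the ring closure. What does the reaction energy come to in each member? In rising order of the reaction energy in electronic energy between the separate, relaxed molecules of the two sides at ωB97M-V/def2-TZVP//B3LYP-D3(BJ)/def2-SVP in the gas phase: the bromo member, -29.2 kcal/mol; the hydrogen member, -27.8 kcal/mol, and the nitro member, -27.4 kcal/mol, about the same; the methoxy member, -24.2 kcal/mol.

The group sits on C8, and I look at that atom now. What charge does it carry while the two bonds are forming? The bond orders are of Wiberg's kind, in the IAO basis and the charges are IAO charges, at B3LYP-D3(BJ)/def2-SVP. In rising order of the charge on C8 at the transition state: the hydrogen member, -0.30 e; the bromo member, -0.23 e; the nitro member, -0.13 e; the methoxy member, 0.06 e. Does the charge on C8 at the transition state go along with the barrier here? Among the four members, in three of the five pairs that differ in both, the lower barrier in electronic energy above the separated molecules at ωB97M-V/def2-TZVP//B3LYP-D3(BJ)/def2-SVP in the gas phase goes with the more negative charge on C8 at the transition state, in the other two with the more positive: the two do not go one way together. C9 is the other atom of that new bond, and I turn to it. What charge does C9 carry at that point? In rising order of the charge on C9 at the transition state: the methoxy member, 0.12 e; the bromo member, 0.15 e, and the hydrogen member, 0.15 e, and the nitro member, 0.16 e, about the same.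

Now the atoms of the other new bond. What do C6 and O1 carry in each member? In the calculation I find C6 with a charge of -0.12 e at the transition state of the hydrogen member and O1 with a charge of -0.44 e. Beside these stand C6 with a charge of -0.11 e at the transition state of the bromo member and O1 with a charge of -0.41 e. Then I read C6 with a charge of -0.13 e at the transition state of the methoxy member and O1 with a charge of -0.42 e. The set is complete with C6 with a charge of -0.10 e at the transition state of the nitro member and O1 with a charge of -0.42 e.

I leave the charges and go to the bonds themselves. How far have the forming bonds come at the saddle point? The two forming bonds have made 40% of their change in bond order on average at the transition state of the hydrogen member, and the two forming bonds have made 40% of their change in bond order on average at the transition state of the bromo member. The two forming bonds have made 44% of their change in bond order on average at the transition state of the methoxy member, and the two forming bonds have made 43% of their change in bond order on average at the transition state of the nitro member. Where does the saddle point stand along the path? The transition state is central in all four members.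

One quantity remains. How evenly do the two new bonds share the change? In rising order of the synchronicity at the transition state: the hydrogen member, 0.89; the bromo member, 0.98, and the methoxy member, 0.98, and the nitro member, 0.98, about the same. I check the members with a group on C8 one at a time. C8-C9 and C6-O1 are about equally far along at the transition state of the bromo member. At the transition state of the methoxy member, C8-C9 and C6-O1 are about equally far along, and at the transition state of the nitro member, C8-C9 and C6-O1 are about equally far along.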